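On the board: `C[N:9](N)[C:13](=O)[N:11]=[C:10](N)N>>C[N:9](N)[C:10](N)(N)[N:11]=[C:13]=O`, and beside it `N=[C:8]=[C:3](N)[NH:6][CH3:4]>>[H]/N=[CH:8]/[C:3](N)=[NH+:6]\[CH2-:4]`. Which of these two has the higher barrier, the shift of a hydrazine nitrogen from a carbonyl carbon to a guanidine carbon or the transfer of a methyl hydrogen to a ketenimine carbon, and is the gap between them the same in electronic energy and in free energy?

We take the first reaction and read it slowly. The reactant is `C[N:9](N)[C:13](=O)[N:11]=[C:10](N)N`. N9 is a nitrogen with three partners: a methyl group, an amino group and the carbonyl carbon C13. With a nitrogen next to a nitrogen, that end of the molecule is a methylated hydrazine. C13 carries its oxygen by a double bond and is joined on its other side to N11. N11 in turn is drawn with a double bond to C10, and C10 bears two amino groups.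

Now the changes. N9-C13 breaks, and N9-C10 forms. N9 lets go of the carbonyl carbon and lands on C10, taking its methyl group and its amino group with it. C10-N11 drops to a single bond. C13-N11 rises to a double bond. The reacting atoms N9, C13, N11 and C10 form a ring of four atoms at the transition state.

The product is `C[N:9](N)[C:10](N)(N)[N:11]=[C:13]=O`. C10 now has four single bonds, all of them to nitrogen: to N9, to N11 and to its two amino groups. N11, C13 and the oxygen stand in a row with two double bonds, which is an isocyanate group. Gone are the carbonyl group flanked by two nitrogens and the double bond from carbon to nitrogen of the guanidine part. Every hydrogen sits at the end on the atom that held it at the start.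

We turn to the second reaction. Its reactant is `N=[C:8]=[C:3](N)[NH:6][CH3:4]`. C8 is the middle carbon of a ketenimine: a double bond to an imine nitrogen that bears one hydrogen, and a double bond to C3. C3 bears an amino group and N6. N6 carries one hydrogen and the methyl carbon C4, and H4 is one of the three hydrogens on C4.

C4-H4 breaks, and C8-H4 forms. The hydrogen leaves the methyl group and arrives at the central carbon of the cumulated system, with N6 and C3 linking the two carbons along the chain. C3-C8 drops to a single bond. The product is `[H]/N=[CH:8]/[C:3](N)=[NH+:6]\[CH2-:4]`. C8 is now an imine carbon with the former H4 on it, still doubly bonded to its nitrogen. C3 is drawn with a double bond to N6, N6 bears a formal positive charge, and C4, a methylene end now, bears a formal negative charge. Gone are the methyl group and the two cumulated double bonds.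

Both molecules are open chains with amino groups and one methyl group on nitrogen. In both, something leaves one atom and settles on a carbon elsewhere in the same chain, and a double bond next to the landing place is drawn single afterwards. In both, one bond forms and one bond breaks. They part in what travels: a whole substituted nitrogen in one, a single hydrogen in the other. They part in the cumulated double bonds too: the nitrogen shift makes a pair of them, the hydrogen transfer uses a pair up. And the nitrogen shift ends in a product drawn free of formal charges, the hydrogen transfer in one drawn with two. Read off the drawings, in the second reaction a hydrogen is among the atoms whose bonds form or break, in the first reaction none is; both start from one molecule and end as one.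

Each barrier is counted from the minimum at the reactant end of the path; all stand at ωB97M-V/def2-TZVP on geometries from B3LYP-D3(BJ)/def2-SVP in the gas phase. Temperature 298.15 K; zero-point and thermal terms from a frequency calculation at B3LYP-D3(BJ)/def2-SVP. For the first reaction, in kcal/mol: 29.6 in electronic energy, 28.7 with zero-point energy, 28.2 as an enthalpy, 29.9 as a free energy (harmonic, 1 atm), 29.4 as a free energy (low modes after Grimme, 1 M). The barrier of the second reaction, kind by kind, in kcal/mol: 34.4 (electronic energy), 31.4 (with zero-point energy), 30.9 (enthalpy), 32.1 (free energy, harmonic, 1 atm), 32.0 (free energy, low modes after Grimme, 1 M). From 1 atm to 1 M neither free-energy barrier moves: in each reaction one species becomes one saddle point. What is left of the last step once the standard state is set aside, -0.5 in the first reaction and -0.1 kcal/mol in the second, is the low modes' treatment after Grimme.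

The shift of N9 from C13 to C10 has computed relatives: among the 2,894 reactions from one molecule with no hydrogen among the atoms whose bonds form or break, whose changing bonds close a ring of four, the zero-point step has a median of -1.9 and its first and last tenth at -3.3 and -0.8 kcal/mol: the first reaction's, -0.9 kcal/mol, lies between these two tenths. For H4 on its way from C4 to C8, the second reaction's zero-point step, -3.0 kcal/mol, lies between the first and the last tenth of the 830 reactions from one molecule, where a hydrogen goes from carbon to carbon: median -3.7, first and last tenth -5.2 and -2.7 kcal/mol. Side by side in the calculation, zero-point energy shifts the second reaction's barrier by -3.0 and the first reaction's by -0.9 kcal/mol; 2.1 kcal/mol lies between the two steps, and the lower one is the second reaction's. Counting the bonds to hydrogen off the drawings, three on the methyl group and two on each of three amino groups in the carbonyl compound, three on the methyl group and four on nitrogen in the ketenimine, we find that above 2,500 cm-1 the first reaction has nine modes in the reactant and nine at the saddle point, the second seven and six; in both the first count equals the number of bonds to hydrogen atoms. Sorted on either side of the line at which we counted, the modes above 2,500 cm-1 move the first reaction's barrier by 0.0 and the second's by -3.8 kcal/mol: the second reaction's part is the lower by 3.8 kcal/mol; all other modes together move the first's by -0.9 and the second's by +0.8 kcal/mol. Here, as in 79 of 100 pairs of this kind, the reaction with a hydrogen among the atoms whose bonds form or break has the lower zero-point step. In the second reaction the bond to hydrogen that is being broken has lost its stiff stretch at the saddle point: that motion has become the way over the barrier; half a quantum of a stretch near 3,000 cm-1, some 4 kcal/mol, is no longer there to be paid. Now the migration of nitrogen against the transfer of hydrogen: the second reaction's barrier is the higher in both: by 4.8 kcal/mol in electronic energy and by 2.6 kcal/mol in free energy (low modes after Grimme, 1 M), a gap narrower by 2.2 kcal/mol.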